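Student: How high is the barrier when `CC(=O)O` and `CCO` combine directly into `CCOC(C)(O)O`, and what does the saddle point look like?

Tutor: Let us take it the way somebody would who sees only the drawn structures, and I will retell one such blind attempt. The forecaster pictured the four reacting atoms closing into a small ring at the transition state. The forecaster reasoned that the ethyl carbon would be handed from the alcohol oxygen to the carbonyl oxygen while both oxygens sat on the same side of it. To the forecaster this was the most unfavourable arrangement for a substitution at a saturated carbon, and it thought that the barrier should therefore be very high. The forecaster argued that the addition of the alcohol oxygen to the carbonyl carbon would give no compensating stability, so it expected nothing to bring the barrier down. For the geometry, the forecaster pictured the alkyl carbon roughly between the two oxygens. It expected the breaking bond to be stretched, and it expected the forming bond to be somewhat longer than that. On the look of the transition state as a whole, the forecaster judged that it should be central.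

Now the structures themselves, with labels: `C[C:9](O)=[O:1].C[CH2:6][OH:5]>>C[C:9](O)([O:1][CH2:6]C)[OH:5]`. Two molecules stand on the reactant side and one on the product side. O5-C9 forms, C6-O1 forms, and C6-O5 breaks. C9-O1, drawn double in the acid, drops to a single bond in the product. The atoms C9, O1, C6 and O5 make up a ring of four at the transition state.

What does the calculation give for that ring? The saddle point shows lengths of 1.53 Å for O5-C9 and 2.23 Å for C6-O1 and 2.10 Å for C6-O5 at the transition state. A word on terms is needed here: by bond order is meant the Wiberg bond order in the IAO basis, by charge the IAO charge, at B3LYP-D3(BJ)/def2-SVP on the data set's geometries. At C6, the calculation gives a C6-O1 bond order of 0.35 at the transition state and a C6-O5 bond order of 0.36. On the carbonyl carbon's side of the ring it gives an O5-C9 bond order of 0.73 and a C9-O1 bond order of 1.26. On how much of its change each bond at C6 has made: C6-O1 has made 37% of its change in bond order, and C6-O5 has made 63% of its change in bond order. For the bond to C9, O5-C9 has made 78% of its change in bond order. Over the ring, on average the three forming and breaking bonds stand at 59% of their change in bond order, and the calculation gives a synchronicity of 0.81 at the transition state.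

With the geometry in hand we can turn to your question about the height. The convention comes before any value: unless something else is named, an energy here is an electronic energy at B3LYP-D3/TZVP in the gas phase, and a barrier is counted from the separate reactants, each as the data set optimised it on its own. The RGD1 data set reports no path followed from this saddle point at a DFT level; it assigned the saddle point to this reaction with a trained classifier; the energies, at B3LYP-D3/TZVP, are the set's own, and the bond orders and charges are ours, at B3LYP-D3(BJ)/def2-SVP on the set's geometries. For the step from acid and alcohol, the calculation gives a barrier of 63.0 kcal/mol in electronic energy at B3LYP-D3/TZVP in the gas phase (above the separate reactants, each as the data set optimised it on its own). Between the two sides it gives a reaction energy in electronic energy at B3LYP-D3/TZVP in the gas phase (between the molecules of the two sides, each as the data set optimised it on its own) that comes to -1.9 kcal/mol. For the back reaction there is a reverse barrier in electronic energy at B3LYP-D3/TZVP in the gas phase (above the product as the data set optimised it on its own) that comes to 64.9 kcal/mol.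

That leaves the items of the blind attempt, taken one at a time. On the height: the blind forecast of 55.0 kcal/mol for the barrier in electronic energy at B3LYP-D3/TZVP in the gas phase (above the separate reactants, each as the data set optimised it on its own) lies 8.0 kcal/mol under the calculated value. On the bond between the ethyl carbon and the carbonyl oxygen: the blind forecast of 2.05 Å for C6-O1 at the transition state is 0.18 Å shorter than the calculated value. On the bond between the ethyl carbon and the alcohol oxygen: the forecast of 1.95 Å for C6-O5 is 0.15 Å shorter than the calculated value and counts as a hit. On the character of the saddle point: the blind forecast that the transition state would be central holds: the saddle point is central.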